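We put the step on the board and read it from left to right: `C=[CH:7][CH2:6][C@H:8](N)[N:1](C)C>>N[CH:8]=[CH2:6].C=[CH:7][N:1](C)C`.

The forecaster thought of a four-centre fragmentation on seeing these structures. Let us go through the drawing slowly, atom by atom. C8 carries the primary amino group and the dimethylamino nitrogen N1, and C6 joins C8 to C7, the internal carbon of the alkene. C6-C7 breaks, C8-N1 breaks, and N1-C7 forms. So N1 moves from C8 to C7, and the atoms C6, C7, N1 and C8 make up a ring of four atoms at the transition state. Two fragments leave the board: `[CH2:6]=[CH:8]N`, which holds C8 and C6, and `C=[CH:7][N:1](C)C`, which holds C7 and N1. The first of them has a double bond drawn between C8 and C6.

How high a barrier does a reader of these structures arrive at? The forecaster reasoned that a concerted exchange of this kind would be thermally disfavoured. The forecaster reasoned that the lone pair on N1 would give the new bond to C7 nucleophilic character. It expected the primary amino group to lend some support to the emerging pi system at C8. The forecaster judged that delocalisation in the allyl unit should add a little more, which was a mistake: C6 is saturated, and the breaking C6-C7 bond is vinylic, not allylic. On the forecaster's reasoning, these effects should trim the barrier somewhat below that of an unsubstituted hydrocarbon analogue. It would still stay outside the range of an ordinary rearrangement.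

The forecaster reasoned that the bonds traded would leave the step roughly thermoneutral. With that balance and a symmetric-looking four-centre array, the transition state should sit centrally. The forecaster pictured C6-C7 and N1-C7 both stretched beyond their normal values. It expected the breaking C6-C7 to run a bit longer than the forming N1-C7.

Now we turn to the calculation and take the energy first. Throughout, barriers are counted from the minimum at the reactant end of the path; unless something else is named they are given in electronic energy, in the gas phase, at ωB97M-V/def2-TZVP//B3LYP-D3(BJ)/def2-SVP. For this fragmentation we arrive at a barrier in electronic energy above the minimum at the reactant end of the path at ωB97M-V/def2-TZVP//B3LYP-D3(BJ)/def2-SVP in the gas phase that comes to 74.3 kcal/mol. The blind forecast of 58.0 kcal/mol for the barrier in electronic energy above the minimum at the reactant end of the path at ωB97M-V/def2-TZVP//B3LYP-D3(BJ)/def2-SVP in the gas phase lies 16.3 kcal/mol under the calculated value.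

What do the bonds look like at the top of that climb? We begin with the carbon-carbon bond that is lost. The optimised reactant has C6-C7 measuring 1.50 Å at the reactant end of the path, and the saddle point has C6-C7 measuring 1.66 Å at the transition state. The forecast of 2.12 Å for C6-C7 is 0.46 Å longer than the calculated value.

Next we look at the new bond to nitrogen. The structure at the far end has N1-C7 measuring 1.38 Å at the product end of the path, and the saddle point has N1-C7 measuring 1.56 Å at the transition state. The forecast of 2.05 Å for N1-C7 is 0.49 Å longer than the calculated value.

The third bond on our list is the one from C8 to N1, which breaks in the same step. Here we read C8-N1 measuring 1.47 Å at the reactant end of the path, and then C8-N1 measuring 2.05 Å at the transition state.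

How far has each bond come at the saddle point? By bond order is meant the Wiberg bond order in the IAO basis, by charge the IAO charge, at B3LYP-D3(BJ)/def2-SVP. The saddle point carries a bond order of 0.82 for N1-C7 at the transition state and a bond order of 0.80 for C6-C7. The bond order of C8-N1 at the transition state, 0.39, is smaller than that of C6-C7, 0.80. Between C8 and C6 we find a bond order of 1.09 for C8-C6 at the transition state.

What about the charges on the two atoms of the new bond? On the carbon end we have a charge of -0.12 e on C7 at the reactant end of the path, and then a charge of 0.02 e on C7 at the transition state. On the nitrogen end we have a charge of -0.26 e on N1 at the reactant end of the path, and then a charge of -0.16 e on N1 at the transition state.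

We can now put the three bonds on one scale. N1-C7 has covered 70% of the way to its product bond order, and C8-N1 has covered 60% of the way to its product bond order. C6-C7 has covered 23% of the way to its product bond order. Across these bonds the saddle point shows a synchronicity of 0.73 at the transition state. On average the three forming and breaking bonds stand at 51% of their change in bond order at the transition state. The path has a single stage. As to where the saddle point lies on that path, the blind forecast that the transition state would be central holds: the saddle point is central.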